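`O=[N+]([O-])[C@H]1[C@H](C(F)(F)F)[C@H:6]2[N:4]=[N:1][C@@H:3]1[CH:5]=[N:7]2`

Two bonds have to break in this step, C3-N1 and N4-C6, and no new link between separate atoms has to be made. Here is the step as drawn: `O=[N+]([O-])[C@H]1[C@H](C(F)(F)F)[C@H:6]2[N:4]=[N:1][C@@H:3]1[CH:5]=[N:7]2>>O=[N+]([O-])[C@H]1[C@H](C(F)(F)F)[CH:6]=[N:7][CH:5]=[CH:3]1.[N:1]#[N:4]`. As drawn, from left to right, this step is a retro-Diels-Alder loss of dinitrogen from the bridged adduct of an azine and an alkene or allene.

Take the reactant apart on the page. It is a cage with two bridgeheads, C3 and C6. Three bridges of two atoms each join them: N1 and N4 with a double bond between them, C5 and N7 with a double bond between them, and two saturated carbons, one carrying the nitro group and the other the trifluoromethyl group. C3 is bonded to N1, to C5 and to the carbon with the nitro group; C6 is bonded to N4, to N7 and to the carbon with the trifluoromethyl group. Every ring in the cage has six atoms.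

Cut C3-N1 and N4-C6 and the bridge of N1 and N4 comes away as dinitrogen, whose two atoms are joined by a triple bond. That leaves one six-membered ring, made of five carbons and N7. The bonding in that ring has to be rewritten as well: C3-C5 rises to a double bond, N7-C5 drops to a single bond, and C6-N7 rises to a double bond. The nitro group and the trifluoromethyl group stay on their carbons in the drawing.

The drawing tells us which bonds go. For heights and places on the path we need the calculation. For all that comes now, unless the sentence names something else, read every energy as electronic energy at B3LYP-D3(BJ)/def2-SVP in the gas phase and every barrier as measured from the minimum at the reactant end of the path. Charges are IAO charges and bond orders are Wiberg bond orders in the IAO basis.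

Look at C3-N1 and N4-C6, the two bonds that tie the bridge of N1 and N4 to the cage. Once 5% of the stretch of the path in which the bonds change lies behind, the electronic energy at B3LYP-D3(BJ)/def2-SVP in the gas phase has come to 2.0 kcal/mol above the minimum at the reactant end of the path; C3-N1 measures 1.63 Å (bond order 0.83), N4-C6 measures 1.59 Å (0.84).

Where does the transition state lie on this stretch? The transition state lies at 25% of the stretch of the path in which the bonds change.

How high does the energy stand there? The calculation gives a barrier that comes to 6.0 kcal/mol above the minimum at the reactant end of the path, in electronic energy at B3LYP-D3(BJ)/def2-SVP in the gas phase. Beside it stands a barrier that comes to 9.1 kcal/mol above the minimum at the reactant end of the path, in electronic energy at ωB97M-V/def2-TZVP//B3LYP-D3(BJ)/def2-SVP in the gas phase.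

How far have C3-N1 and N4-C6 changed at that saddle point? The two breaking bonds have made 36% of their change in bond order at the transition state, on average: by that measure (under 40% early, over 60% late) it is early; where it lies on the way, in per cent of the stretch, is another measure. The path has a single stage.

What remains of C3-N1 and N4-C6 further along? Once 98% of the stretch of the path in which the bonds change lies behind, the electronic energy at B3LYP-D3(BJ)/def2-SVP in the gas phase has come to 23.7 kcal/mol below the minimum at the reactant end of the path; C3-N1 measures 2.58 Å (bond order 0.04), N4-C6 measures 2.46 Å (0.06). The path goes on beyond the point at 98% of that stretch: the energy there is still 12.6 kcal/mol above the minimum at the product end of the path. For the whole step the calculation has a reaction energy that comes to -36.3 kcal/mol between the minima at the two ends of the path, in electronic energy at B3LYP-D3(BJ)/def2-SVP in the gas phase.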